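The structure `c1(F)[c:2]([c:3]([cH:8]cc1)-[c:9]1[c:7](nc(c([n:4]1)C)-c1ccc(C)s1)[CH2:6]Cc1ccccc1)[OH:5]` is read here from its thiophene end. That ring carries a methyl group on a carbon beside sulfur, and the other carbon beside sulfur is bonded to a pyrazine ring. The neighbouring pyrazine carbon holds a second methyl group. Past the ring nitrogen on the other side lies C7, whose substituent is a saturated chain ending in a phenyl ring. Next along the ring comes C9, and the bond C9-C3 leads out to a phenol ring with a fluorine on the carbon beyond C2. This bond is the moving part. The step is a biaryl-type turn through the plane. Next to the axis, C2 bears a hydroxy group, C8 bears a hydrogen, C7 bears a methylene carbon and N4 is bare. The origin of energies and structures is the neural network potential OrbMol v2. The drawing leaves several matters open. Which edge of the phenol ring passes which edge of the pyrazine ring? How far do the rings come into line, and which atoms meet on each edge? Does the bond C9-C3 stretch, and does the angle at C3 open? What does the passage cost in each direction? The potential approximates ωB97M-V in def2-TZVPD. At the transition state C7 faces C8 and N4 faces C2. At the transition state the twist of one ring against the other comes to 4°; it is about 60° before the turn and about 70° after the turn. At the transition state the torsion C7-C9-C3-C2 comes to -174°. On the edge where C7 faces C8, the closest contact at the transition state is H6···H8 at 1.73 Å. Where N4 passes C2, N4···O5 closes to 2.57 Å at the saddle. Before the turn C9-C3 is 1.49 Å, at the transition state 1.50 Å, after the turn 1.49 Å. The angle C9-C3-C8 is 120° before the turn, 122° at the saddle point and 122° after the turn. Gas-phase electronic energy is meant, counted from the starting minimum. The turn passes over a 14.3 kcal/mol barrier. The path was traced from a single starting conformer. The same saddle point presents a barrier of 13.1 kcal/mol for the way back. Counted from the start, the final form is 1.2 kcal/mol higher. The passage with C7 facing C2 was not computed.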